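Read as drawn, the step `C/[CH:7]=[CH:2]/[CH:4]=[CH2:9].COC[C:5](C)=[S:8]>>COC[C@@:5]1(C)[C@H:7](C)[CH:2]=[CH:4][CH2:9][S:8]1` puts a methyl group on C7 and leaves C9 as a methylene end of the diene, while C5 of the thiocarbonyl compound bears a methyl group and a methoxymethyl group and is doubly bonded to S8. C7-C5 and C9-S8 form as new bonds. C5-S8, C7-C2 and C4-C9 each drop to a single bond, and C2-C4 rises to a double bond. The product carries a ring of six atoms: S8, C5, C7, C2, C4 and C9. As drawn, from left to right, this step is a hetero-Diels-Alder reaction of a diene with a thiocarbonyl compound. At the transition state in the calculation, the reacting atoms form a ring of six atoms, in the exo shape, with methoxymethyl as the reference group.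

How high is the barrier at this saddle point? Is there one number for it or several, and what changes from one to the next? Where does the step lead once the saddle point is passed?

Unless the sentence names something else, read every energy as electronic energy at ωB97M-V/def2-TZVP on geometries from B3LYP-D3(BJ)/def2-SVP in the gas phase and every barrier as measured from the separated molecules. The starting point is a 14.2 kcal/mol barrier at ωB97M-V/def2-TZVP//B3LYP-D3(BJ)/def2-SVP in the gas phase, in electronic energy, above the separated molecules. Next comes a 16.0 kcal/mol barrier at ωB97M-V/def2-TZVP//B3LYP-D3(BJ)/def2-SVP in the gas phase, in electronic energy with zero-point energy, above the separated molecules. The ladder continues with a 15.2 kcal/mol barrier at ωB97M-V/def2-TZVP//B3LYP-D3(BJ)/def2-SVP in the gas phase, in enthalpy, above the separated molecules. Its next rung is a 29.8 kcal/mol barrier at ωB97M-V/def2-TZVP//B3LYP-D3(BJ)/def2-SVP in the gas phase, in free energy (harmonic, 1 atm), above the separated molecules.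

The treatment of low modes after Grimme gives each vibration an entropy between that of a harmonic oscillator and that of a free rotor, closer to the rotor the softer the vibration, and keeps zero-point energy and enthalpy harmonic. This treatment yields a 30.1 kcal/mol barrier at ωB97M-V/def2-TZVP//B3LYP-D3(BJ)/def2-SVP in the gas phase, in free energy (low modes after Grimme, 1 atm), above the separated molecules.

What remains is the standard state. For the harmonic treatment, the other standard state gives a 27.9 kcal/mol barrier at ωB97M-V/def2-TZVP//B3LYP-D3(BJ)/def2-SVP in the gas phase, in free energy (harmonic, 1 M), above the separated molecules. With the low modes after Grimme, it gives a 28.2 kcal/mol barrier at ωB97M-V/def2-TZVP//B3LYP-D3(BJ)/def2-SVP in the gas phase, in free energy (low modes after Grimme, 1 M), above the separated molecules.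

The path closes on a -30.0 kcal/mol reaction energy at ωB97M-V/def2-TZVP//B3LYP-D3(BJ)/def2-SVP in the gas phase, in electronic energy, between the minima at the two ends of the path. The calculation also reports a -26.4 kcal/mol reaction energy at B3LYP-D3(BJ)/def2-SVP in the gas phase, in electronic energy, between the minima at the two ends of the path.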